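Here are the bonds you have to make and break, with every reacting heavy atom labelled: `CS[C:3](=[S:5])[O:4][CH2:8][CH2:6]C(F)(F)F>>CS[C:3]([SH:5])=[O:4].FC(F)(F)[CH:6]=[CH2:8]`. The step drawn here, read from left to right, is a Chugaev elimination.

What do you start from? The left side holds one molecule, and the right side holds two. In the reactant, the carbon C3 carries three things: a methylsulfanyl group, a double bond to the sulfur S5 and a single bond to the oxygen O4. O4 is bonded to the methylene carbon C8, and C8 is bonded to C6. C6 holds the trifluoromethyl group and two hydrogens, and one of these is H6. The sulfur of the methylsulfanyl group is a second sulfur, so keep it apart from S5.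

Which atoms take part? Six of them: H6, C6, C8, O4, C3 and S5. The methylsulfanyl group remains on C3, the trifluoromethyl group remains on C6, and no bond to either group changes.

Take the sulfur end. H6-S5 forms and H6-C6 breaks. O4-C3 rises to a double bond, and C3-S5 drops to a single bond. That gives `CS[C:3](=[O:4])[SH:5]`: C3 now bears a carbonyl oxygen, the thiol sulfur S5 and the methylsulfanyl group.

Now the carbon chain. C8-O4 breaks, and C6-C8 rises to a double bond. That gives `[CH2:8]=[CH:6]C(F)(F)F`, trifluoropropene: C6 now bears the trifluoromethyl group and one hydrogen, and C8 bears two hydrogens.

At the saddle point, the reacting atoms H6, S5, C3, O4, C8 and C6 form a ring of six atoms.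

In this class one molecule passes through the saddle point; level, geometries and harmonic frequencies: B3LYP-D3(BJ)/def2-SVP, gas phase; both barriers count from the reactant at its lowest located minimum. Added here is the change in zero-point energy, the energy that a molecule's vibrations keep even at absolute zero. A correction of -5.2 kcal/mol leads from 41.1 kcal/mol in electronic energy to 35.9 kcal/mol with zero-point energy. 109 reactions of the class are counted: their median correction is -4.5 kcal/mol, and four of five run from -5.2 kcal/mol to -3.6 kcal/mol. Among these reactions a correction of -4.5 kcal/mol brought the electronic barrier to the one with zero-point energy, within a margin of 0.9 kcal/mol, in at least four cases in five. 41.1 kcal/mol less 4.5 kcal/mol leaves 36.6 kcal/mol; computed: 35.9 kcal/mol; the gap, 0.7 kcal/mol, lies inside the margin.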